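`CCO[C:5](=[CH2:2])[CH2:1][S@+:6](C)[CH2-:9]`

The question is how high the barrier of this step is and on what that figure depends.

C1 is a methylene carbon bonded to C5 and to the positively charged sulfur S6. C5 bears the ethoxy group and is double-bonded to the methylene end C2. S6 also carries a methyl group and the negatively charged methylene C9. The reaction as drawn is `CCO[C:5](=[CH2:2])[CH2:1][S@+:6](C)[CH2-:9]>>CCO[C:5]([CH2:2][CH2:9][S:6]C)=[CH2:1]`. As drawn, from left to right, this step is a [2,3]-sigmatropic rearrangement of an allylic sulfonium or ammonium ylide. C2-C9 forms and C1-S6 breaks in the same step, while C2-C5 drops to a single bond and C5-C1 rises to a double bond. The reacting atoms form a ring of five atoms at the transition state. The product carries no formal charge.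

From the structures one would expect the charge-separated reactant to be high in energy. The forecaster reasoned that reaching a neutral sulfide and an enol ether would release much energy. The forecaster reasoned that C9 would reach C2 through a compact array already poised for the step. It reasoned that trading a weak bond to sulfur for a strong carbon-carbon bond would ease the climb. It thought that the ethoxy group on C5 would make C2 less electrophilic and raise the barrier slightly.

For the numbers, unless the sentence names something else, read every energy as electronic energy at ωB97M-V/def2-TZVP on geometries from B3LYP-D3(BJ)/def2-SVP in the gas phase and every barrier as measured from the reactant at its lowest located minimum. On that footing the calculation gives a barrier of 10.5 kcal/mol above the reactant at its lowest located minimum, in electronic energy at ωB97M-V/def2-TZVP//B3LYP-D3(BJ)/def2-SVP in the gas phase. The blind forecast of 12.0 kcal/mol for the barrier in electronic energy above the reactant at its lowest located minimum at ωB97M-V/def2-TZVP//B3LYP-D3(BJ)/def2-SVP in the gas phase proved 1.5 kcal/mol too high, which counts as a hit.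

The count can also start elsewhere. The minimum at the reactant end of the path is a starting point of its own, and from it the saddle point has a barrier of 10.1 kcal/mol above the minimum at the reactant end of the path, in electronic energy at ωB97M-V/def2-TZVP//B3LYP-D3(BJ)/def2-SVP in the gas phase.

Next comes the level of theory. On the geometries optimised at B3LYP-D3(BJ)/def2-SVP, the saddle point's and those of the minima on both sides, the barrier in electronic energy above the reactant at its lowest located minimum in the gas phase comes to 4.2 kcal/mol at B3LYP-D3(BJ)/def2-SVP, 8.0 kcal/mol at M06-2X/6-31G(d), 8.3 kcal/mol at ωB97X-D/6-311+G(d,p), 10.4 kcal/mol at ωB97X-D/def2-TZVP and 10.5 kcal/mol at ωB97M-V/def2-TZVP. With B3LYP-D3(BJ)/def2-SVP as the reference, M06-2X/6-31G(d)//B3LYP-D3(BJ)/def2-SVP gives a barrier, counted from the reactant at its lowest located minimum, that is 3.8 kcal/mol higher, in electronic energy in the gas phase. The next one compares in the same way: with B3LYP-D3(BJ)/def2-SVP as the reference, ωB97X-D/6-311+G(d,p)//B3LYP-D3(BJ)/def2-SVP gives a barrier, counted from the reactant at its lowest located minimum, that is 4.1 kcal/mol higher, in electronic energy in the gas phase. For the one after it, with B3LYP-D3(BJ)/def2-SVP as the reference, ωB97X-D/def2-TZVP//B3LYP-D3(BJ)/def2-SVP gives a barrier, counted from the reactant at its lowest located minimum, that is 6.2 kcal/mol higher, in electronic energy in the gas phase.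

The medium comes last, with two continuum models for each of two solvents. The barrier, counted from the reactant at its lowest located minimum, moves by 0.4 kcal/mol on the way from the gas phase into a conductor-like polarizable continuum model of toluene, at B3LYP-D3(BJ)/def2-SVP, in electronic energy: the two values count as about the same. In the second model of that solvent, the barrier, counted from the reactant at its lowest located minimum, moves by 0.0 kcal/mol on the way from the gas phase into the SMD (solvation model based on density) continuum model of toluene, at B3LYP-D3(BJ)/def2-SVP, in electronic energy: the two values count as about the same. For the other solvent, the barrier, counted from the reactant at its lowest located minimum, moves by 0.9 kcal/mol on the way from the gas phase into a conductor-like polarizable continuum model of acetonitrile, at B3LYP-D3(BJ)/def2-SVP, in electronic energy: the two values count as about the same. Its second model completes the set: the barrier, counted from the reactant at its lowest located minimum, moves by 0.7 kcal/mol on the way from the gas phase into the SMD (solvation model based on density) continuum model of acetonitrile, at B3LYP-D3(BJ)/def2-SVP, in electronic energy: the two values count as about the same.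

Now to where the step leads. The step has a reaction energy of -55.9 kcal/mol between the reactant and the product, each at its lowest located minimum, in electronic energy at ωB97M-V/def2-TZVP//B3LYP-D3(BJ)/def2-SVP in the gas phase. The blind forecast of -45.0 kcal/mol for the reaction energy in electronic energy between the reactant and the product, each at its lowest located minimum at ωB97M-V/def2-TZVP//B3LYP-D3(BJ)/def2-SVP in the gas phase proved 10.9 kcal/mol too high. The path itself has a reaction energy of -48.6 kcal/mol between the minima at the two ends of the path, in electronic energy at ωB97M-V/def2-TZVP//B3LYP-D3(BJ)/def2-SVP in the gas phase. The geometry's own level gives a reaction energy of -51.6 kcal/mol between the minima at the two ends of the path, in electronic energy at B3LYP-D3(BJ)/def2-SVP in the gas phase.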